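Groups on the reacting atoms, read off the drawing, for the step from `CO[C@H:2]([C:4]#[CH:7])[O:5][CH:9]=[CH2:8]` to `CO[CH:2]=[C:4]=[CH:7][CH2:8][CH:9]=[O:5]`. C2 is the busy centre of the reactant: it carries a methoxy group and one hydrogen, and it is a stereocentre as drawn. The other two positions on C2 go to the ethynyl group, attached through C4, and to O5. O5 is the oxygen bridging C2 and the vinyl group, attached through C9. C9 bears one hydrogen and is double-bonded to C8, the methylene end. At the other end of the chain, C7 is the terminal alkyne carbon with its one hydrogen, triple-bonded to C4, and C4 bears no hydrogen at all. The reactant is open-chain, and so is the product.

The step drawn here, read from left to right, is a propargyl Claisen-type [3,3]-sigmatropic rearrangement to an allene.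

Now the bookkeeping, atom by atom. Trace the reactant outward from C2 along its two arms: one arm runs through C4 to C7, the other through O5 and C9 to C8. The arm ends are C7 and C8, and they are the atoms that get joined. One bond forms, C8-C7, and one bond breaks, O5-C2. The remaining four changes sit on the bonds between. C9-O5 rises to a double bond, and C9 with its hydrogen is then the aldehyde carbon of the product. C8-C9 drops to a single bond, and C8 is now a methylene group between C9 and C7. C2-C4 rises to a double bond. C4-C7 goes from the triple bond of the reactant to a double bond. C4 therefore ends up as the central carbon of the allene, with C2 and C7 as its outer carbons. The methoxy group stays on C2 throughout, and C2 keeps its hydrogen, as does C7. In the product, then, one allene end carries the methoxy group and the other carries the chain leading to the aldehyde. At the saddle point the reacting atoms C2, C4, C7, C8, C9 and O5 form a ring of six atoms.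

At B3LYP-D3(BJ)/def2-SVP in the gas phase: electronic energies, counted from the minimum at the reactant end of the path; a bond's progress is the share made of its change in Wiberg bond order between the path's two ends. The step has a barrier of 22.0 kcal/mol and a reaction energy of -23.7 kcal/mol. At the saddle point C8-C7 measures 2.35 Å (bond order 0.26) and O5-C2 measures 1.84 Å (bond order 0.45). On the mean the two forming and breaking bonds have come 38% of their way at the saddle point; the 120 steps of its class computed alike show a median of 38%, eight of ten between 32% and 41%: this step lies inside that span. Halved at the median of their reaction energies, -24.9 kcal/mol, these steps show a median of 37% at the saddle points of the more downhill half and of 40% in the other half: in this class the bonds have come less far at the saddle points of the more downhill steps; this step is of the less downhill half. Its class beside two others computed alike, in the order of their median reaction energies; each gives that median and the median of how far the bonds have come at the saddle points: a 1,3-dipolar cycloaddition of an azomethine ylide to an alkyne, 123 steps: -67.2 kcal/mol, 21%; this step's class, 120 steps: -24.9 kcal/mol, 38%; a 1,5-shift of an acyl group between the two oxygens of an enol ester of a 1,3-dicarbonyl compound, 73 steps: +0.3 kcal/mol, 50%. In this step's class the bonds have come within 6 points of the class's median in eight of ten or more of the steps: so much to allow for on a next step of the class; less far the more downhill that next step is.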